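What changes, bond by bond, in `COC(=O)[C:7](C)=[N+:3]=[N-:6].C1CC[C:1](=[S:5])C1>>COC(=O)[C@@:7]1(C)[N:3]=[N:6][C:1]2(CCCC2)[S:5]1`?

Begin with the bonds. Two bonds form, C7-S5 and N6-C1. C7-N3 drops to a single bond, and S5-C1 drops to a single bond. These changes close a ring of five atoms: C7, N3, N6, C1 and S5. As drawn, from left to right, this step is a 1,3-dipolar cycloaddition of a diazo compound to a thiocarbonyl group. Partner A is `COC(=O)[C:7](C)=[N+:3]=[N-:6]`, which bears N3, N6 and C7, and partner B is `[S:5]=[C:1]1CCCC1`, which bears C1 and S5. C7 carries a methyl group and the ester group. C1 belongs to a ring of five carbons, and in the product it is shared by both rings.

Now look at what the drawings leave open. Do the new bonds arrive one after the other, or at once? How far have they come at the top of the climb?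

The optimised saddle point has a single imaginary frequency of 364i cm-1 and lengths of 2.44 Å for C7-S5 and 2.14 Å for N6-C1 at the transition state. At the other end of the path stand C7-S5 measuring 1.85 Å at the product end of the path and N6-C1 measuring 1.48 Å. How far is that in terms of bonding? For this question and the next, the bond orders are of Wiberg's kind, in the IAO basis and the charges are IAO charges, at B3LYP-D3(BJ)/def2-SVP. C7-S5 stands at 35% of its change in bond order at the transition state, and N6-C1 stands at 37% of its change in bond order. Along the path N6-C1 and C7-S5 change together, and the path runs in one stage. As for where the saddle point lies between the two ends, the two forming bonds have made 36% of their change in bond order on average at the transition state, and this is an early transition state.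

What about the bonds already present in the partners? At the same point the calculation has a bond order of 1.27 for C7-N3 at the transition state, a bond order of 1.48 for S5-C1 and a bond order of 2.24 for N3-N6.

Which partner gives electrons on the way up? Partner A has given up 0.12 e of charge at the transition state, and partner B has taken up 0.12 e of charge at the transition state.

Next come the energies, starting with what it costs to bend each partner into shape. The setting, unless another is named: electronic energy, ωB97M-V/def2-TZVP//B3LYP-D3(BJ)/def2-SVP, the gas phase, with a barrier measured from the separated molecules. The electronic distortion energy of partner B at B3LYP-D3(BJ)/def2-SVP in the gas phase, 6.9 kcal/mol, is smaller than that of partner A, 18.3 kcal/mol. Set against this is an electronic interaction energy of -21.3 kcal/mol between the two distorted partners at the transition state at B3LYP-D3(BJ)/def2-SVP in the gas phase.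

How high is the barrier, then? The calculation gives an 8.1 kcal/mol barrier above the separated molecules, in electronic energy at ωB97M-V/def2-TZVP//B3LYP-D3(BJ)/def2-SVP in the gas phase. And where does the step end? The computed path closes the ring with a -29.4 kcal/mol reaction energy between the separate, relaxed molecules of the two sides, in electronic energy at ωB97M-V/def2-TZVP//B3LYP-D3(BJ)/def2-SVP in the gas phase.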